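`Cl/[CH:9]=[CH:5]/[CH:7]=[CH2:4].CO/[CH:6]=[CH:8]/C=O>>CO[C@H:6]1[CH2:4][CH:7]=[CH:5][C@@H:9](Cl)[C@@H:8]1C=O`

`Cl/[CH:9]=[CH:5]/[CH:7]=[CH2:4].O=C/[CH:8]=[CH:6]/C(F)(F)F>>O=C[C@H:8]1[C@H:9](Cl)[CH:5]=[CH:7][CH2:4][C@@H:6]1C(F)(F)F`

The two reactions drawn here belong to one class: read from left to right, each is a Diels-Alder reaction.

A single group separates the two structures: on C6 of the dienophile, the methoxy member carries a methoxy group and the trifluoromethyl member a trifluoromethyl group. The rest of the two drawings is shared. The diene in both reactions is a chlorinated four-carbon chain, with the chlorine on its terminal carbon C9, a double bond C5-C9 at that end, a double bond C4-C7 at the methylene end C4, and the single bond C7-C5 between them. The dienophile in each member has a double bond C6-C8, with a formyl group on C8. Two new bonds form, C4-C6 and C9-C8, each joining an end of the diene to an end of the dienophile. C4-C7, C5-C9 and C6-C8 each drop to a single bond, and C7-C5 rises to a double bond; no bond breaks outright. The varied group stands directly on a reacting atom: C6 is one of the two dienophile carbons that takes up a new bond. Each product is a cyclohexene, a six-membered carbon ring running C4, C7, C5, C9, C8, C6, in which C9, C8 and C6 keep the chlorine, the formyl group and the varied group.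

All barriers here are electronic energies from one level, B3LYP-D3(BJ)/def2-SVP; both members' barriers are counted from the separated molecules; gaps of 1.0 kcal/mol or less are left uncalled; no structure is optimised anew in the solvent model: the geometries are the gas-phase ones. In the gas phase, the methoxy member has a barrier of 17.1 kcal/mol and the trifluoromethyl member one of 5.7 kcal/mol: the trifluoromethyl member has the lower barrier, by 11.4 kcal/mol. In a conductor-like polarizable continuum model of acetonitrile the calculation gives 19.4 kcal/mol for the methoxy member and 7.1 kcal/mol for the trifluoromethyl member, a gap of 12.3 kcal/mol with the trifluoromethyl member as the lower. Set against the gas phase, the conductor-like model of acetonitrile moves the methoxy member's barrier by +2.3 kcal/mol and the trifluoromethyl member's by +1.4 kcal/mol: the gap (the trifluoromethyl member's barrier less the methoxy member's) goes from -11.4 kcal/mol to -12.3 kcal/mol and so moves by 0.9 kcal/mol. Among 3,459 counted pairs that 3,704 reactions of the class form, a single barrier moves by a median of 0.8 kcal/mol, the gap of a pair by a median of 0.4 kcal/mol, signs left aside; eight of ten gaps stay within 1.0 kcal/mol; the order that is called in the gas phase, in 2,014 pairs, stands in the conductor-like model of acetonitrile in 1,714, is turned round in 3 and is too close to call in 297; this pair is among those counted. When a further pair of the class is taken up, take the gap in the gas phase as the estimate of the gap in the conductor-like model of acetonitrile, usually to within 1.0 kcal/mol; against a gap's 0.4 kcal/mol, a barrier's own median move is 0.8 kcal/mol: twice as much or more; how true the continuum model is lies outside these numbers. The gap of this pair moves by 0.9 kcal/mol, which lies within the 1.0 kcal/mol that covers eight cases of ten; and the order stands: the lower barrier is the trifluoromethyl member's in the gas phase and in the conductor-like model of acetonitrile.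

How often such an estimate holds was counted on some computed cases of the class; for further cases it may hold less often.

The gas-phase barriers are better taken from ωB97M-V/def2-TZVP, which on the same geometries gives 24.3 kcal/mol for the methoxy member and 14.0 kcal/mol for the trifluoromethyl member.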